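`CC[N+:4](=[CH2:9])[O-:1].C[C:2]#[C:6]c1cccnc1`

On the left of the drawn step, the nitrone carries an ethyl group on N4, whose two other neighbours are O1 and the methylene carbon C9. N4 bears the formal positive charge and O1 the formal negative one. The alkyne has a methyl group on C2 and a pyridine ring on C6, so its two reacting carbons hold different groups. Drawn in full, the step is `CC[N+:4](=[CH2:9])[O-:1].C[C:2]#[C:6]c1cccnc1>>CC[N:4]1[CH2:9][C:2](C)=[C:6](c2cccnc2)[O:1]1`.

As drawn, from left to right, this step is a 1,3-dipolar cycloaddition of a nitrone to an alkyne.

Two bonds form, C9-C2 and O1-C6, and the atoms N4, C9, C2, C6 and O1 close a ring of five atoms in the product. C9-N4 drops to a single bond. C2-C6 is drawn triple on the left and double on the right. The ethyl, methyl and pyridine groups stay on the atoms that held them.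

What, then, is the barrier of this one saddle point? How far does its value move with the kind of energy, and how far with the level of theory on the same structures?

As the convention for what comes, unless the sentence names something else, read every energy as electronic energy at ωB97M-V/def2-TZVP on geometries from B3LYP-D3(BJ)/def2-SVP in the gas phase and every barrier as measured from the separated molecules. For the saddle point the calculation finds a barrier of 14.5 kcal/mol in electronic energy above the separated molecules at ωB97M-V/def2-TZVP//B3LYP-D3(BJ)/def2-SVP in the gas phase.

Now the other kinds of energy, one at a time. With vibrations entering, the saddle point has a barrier of 15.7 kcal/mol in electronic energy with zero-point energy above the separated molecules at ωB97M-V/def2-TZVP//B3LYP-D3(BJ)/def2-SVP in the gas phase. As a shift, at B3LYP-D3(BJ)/def2-SVP in the gas phase, electronic energy with zero-point energy in place of electronic energy raises the barrier, counted from the separated molecules, by 1.2 kcal/mol. The next kind brings a barrier of 15.2 kcal/mol in enthalpy above the separated molecules at ωB97M-V/def2-TZVP//B3LYP-D3(BJ)/def2-SVP in the gas phase. Going on to free energy, the saddle point stands at a barrier of 29.0 kcal/mol in free energy (harmonic, 1 atm) above the separated molecules at ωB97M-V/def2-TZVP//B3LYP-D3(BJ)/def2-SVP in the gas phase. The treatment of low modes yields a barrier of 29.5 kcal/mol in free energy (low modes after Grimme, 1 atm) above the separated molecules at ωB97M-V/def2-TZVP//B3LYP-D3(BJ)/def2-SVP in the gas phase.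

The standard state of a free energy names the reference concentration or pressure at which each dissolved species is counted. With the other standard state, the harmonic treatment comes to a barrier of 27.1 kcal/mol in free energy (harmonic, 1 M) above the separated molecules at ωB97M-V/def2-TZVP//B3LYP-D3(BJ)/def2-SVP in the gas phase. The low-mode treatment then comes to a barrier of 27.6 kcal/mol in free energy (low modes after Grimme, 1 M) above the separated molecules at ωB97M-V/def2-TZVP//B3LYP-D3(BJ)/def2-SVP in the gas phase. As a shift, at B3LYP-D3(BJ)/def2-SVP in the gas phase, free energy (low modes after Grimme, 1 M) in place of electronic energy raises the barrier, counted from the separated molecules, by 13.1 kcal/mol.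

The geometries can stay as they are while the level of theory changes. Level after level on the same structures (the saddle point and the minima on both sides, from B3LYP-D3(BJ)/def2-SVP), the barrier in electronic energy above the separated molecules in the gas phase reads 9.0 kcal/mol at B3LYP-D3(BJ)/def2-SVP, 16.9 kcal/mol at B3LYP/6-31G(d), 8.2 kcal/mol at B3LYP-D3(BJ)/6-31G(d), 13.7 kcal/mol at B3LYP-D3(BJ)/def2-TZVP and 14.5 kcal/mol at ωB97M-V/def2-TZVP. Each of these can be set against the level of the geometries. In one pair, going from B3LYP-D3(BJ)/def2-SVP to B3LYP-D3(BJ)/6-31G(d)//B3LYP-D3(BJ)/def2-SVP, in electronic energy in the gas phase, moves the barrier, counted from the separated molecules, by 0.8 kcal/mol: the two values count as about the same. Another comparison is this one: going from B3LYP-D3(BJ)/def2-SVP to B3LYP/6-31G(d)//B3LYP-D3(BJ)/def2-SVP, in electronic energy in the gas phase, raises the barrier, counted from the separated molecules, by 7.9 kcal/mol. The third pair stands alongside, where going from B3LYP-D3(BJ)/def2-SVP to B3LYP-D3(BJ)/def2-TZVP//B3LYP-D3(BJ)/def2-SVP, in electronic energy in the gas phase, raises the barrier, counted from the separated molecules, by 4.7 kcal/mol.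

Beyond the saddle point lies the ring of the product. The path ends with a reaction energy that comes to -41.5 kcal/mol in electronic energy between the minima at the two ends of the path at ωB97M-V/def2-TZVP//B3LYP-D3(BJ)/def2-SVP in the gas phase. The step shows a reaction energy that comes to -38.1 kcal/mol in electronic energy between the minima at the two ends of the path at B3LYP-D3(BJ)/def2-SVP in the gas phase.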